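Here on the board stand two drawings, `C#[C:4][C:6](=O)O.C=[C:12]=[C:10](C)C>>C#[C:4][C:12](=C)[C:10](C)(C)[C:6](=O)O` and `O[CH:13]=[O:7].O1[CH2:11][CH:3]1[CH3:1]>>O[CH:13]([OH:7])[CH2:11]O[CH:3]=[CH2:1]`: call them the first reaction and the second reaction, in that order. Read them with me atom by atom, and keep your eye on the labels.

Take the first reaction. What goes in? You have an acid in which the carbon of the carboxylic acid group, C6, is bonded straight to C4, the inner carbon of a terminal alkyne. Beside it stands an allene: a methylene end double-bonded to the central carbon C12, and C12 double-bonded in turn to C10, which bears two methyl groups. Now the changes. C6-C4 breaks, which takes the acid group off the alkyne. C10-C6 forms, and the acid group lands on the carbon with the two methyl groups. C12-C4 forms, and the ethynyl group lands on the central carbon of the allene. C10-C12 drops to a single bond. The methylene end keeps its double bond to C12, and the triple bond stays intact on its new carbon. You find the hydrogens on the alkyne end, the hydroxyl group of the acid, the methylene end and the two methyl groups, and every one of them stays on the atom that carried it. At the end C10 has four carbon neighbours: the two methyl carbons, C6 and C12. The alkyne and the acid group have parted and now sit on neighbouring carbons. The optimised saddle point has C4, C6, C10 and C12 in a ring of four atoms. Each barrier is counted from the separated molecules; all stand at ωB97M-V/def2-TZVP on geometries from B3LYP-D3(BJ)/def2-SVP in the gas phase. A frequency calculation at B3LYP-D3(BJ)/def2-SVP gives the zero-point and thermal terms; the temperature is 298.15 K. The first reaction's barrier in kcal/mol: electronic energy 71.2; with zero-point energy 70.1; enthalpy 69.8; free energy (harmonic, 1 atm) 82.6; free energy (low modes after Grimme, 1 M) 81.1.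

Now turn to the second reaction. What goes in here? You have an acid whose carbon, C13, bears a hydrogen, a hydroxyl group and a double bond to O7. Beside it stands an epoxide: a three-membered ring of oxygen, C11 and C3, with a methyl group on C3. The carbon of that methyl group is C1, and H1 is one of its hydrogens. The other hydrogens in the drawing sit on C13, on the hydroxyl group, on C11 and on C3. Follow the bonds. C11-C3 breaks, so the ring opens between its two carbons, and the ring oxygen stays on both of them. C13-C11 forms, and the acid carbon gains a carbon neighbour. C1-H1 breaks and O7-H1 forms, which carries H1 from the methyl carbon over to the oxygen. C3-C1 rises to a double bond, and C13-O7 drops to a single bond. At the end the oxygen that sat in the ring links C11 to a vinyl group made of C3 and C1, and C13 bears two hydroxyl groups, the original one and the one built on O7. In the calculation, C13, O7, H1, C1, C3 and C11 form a ring of six atoms at the saddle point. The barrier of the second reaction, kind by kind, in kcal/mol: 67.8 (electronic energy), 65.9 (with zero-point energy), 65.1 (enthalpy), 78.2 (free energy, harmonic, 1 atm), 76.3 (free energy, low modes after Grimme, 1 M).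

Moving the standard state from 1 atm to 1 M lowers both free-energy barriers by 1.9 kcal/mol at 298.15 K (RT ln 24.46): in each reaction two molecules become one saddle point. Apart from the standard state, the last step moves the first reaction's barrier by about +0.4 and the second's by about +0.1 kcal/mol: the low modes' treatment after Grimme.

Go back to the drawings and read them next to each other. In each, the acid carbon ends up bonded to a carbon it did not touch at the start. In the first reaction that acid carbon keeps its double bond to oxygen and gives up its old carbon neighbour. In the second reaction it keeps every old neighbour and gives up its double bond to oxygen. The first reaction moves two groups onto a carbon-carbon double bond of the allene and leaves the triple bond intact; the second reaction opens a ring and makes a carbon-carbon double bond where the drawing had a single one. The reacting atoms form a ring at each saddle point, of four atoms in the first reaction and of six in the second. Side by side on the board, in the second reaction a hydrogen is among the atoms whose bonds form or break, in the first reaction none is; both start from two molecules and end as one; the two are paired because their electronic barriers lie within 5.0 kcal/mol, their heavy atoms within three, they share no molecule and are not of one class. The first reaction's barrier is the higher in both: by 3.4 kcal/mol in electronic energy and by 4.8 kcal/mol in free energy (low modes after Grimme, 1 M), a gap wider by 1.4 kcal/mol. Step by step, the first reaction's barrier less the second's changes by +0.8 with zero-point energy, by +0.5 on the way to enthalpy, by -0.3 on the way to free energy and by +0.4 kcal/mol in the last step; a plus raises the first reaction's barrier against the second's. The largest of the four parts is that of zero-point energy; that step leads in 57 of every 100 pairs of this kind (a hydrogen at the changing bonds in one reaction alone; both from two molecules to one) chosen as this one is, computed alike, in which one step leads at all. Zero-point energy shifts the second reaction's barrier by -1.9 and the first reaction's by -1.1 kcal/mol; the lower of the two steps is the second reaction's.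

Look once more at the drawing of the second reaction: C1-H1 sits in the methyl group on the epoxide ring, and it breaks. Before anything changes the first reaction has ten bonds to hydrogen as drawn, the second eight. The first reaction has ten modes above 2,500 cm-1 in the two separate molecules and ten at the saddle point; the second has eight and seven; in both the first count equals the number of bonds to hydrogen atoms; the second reaction has one such mode fewer at its saddle point and one bond to hydrogen that breaks, C1-H1; the first reaction has none fewer and none that breaks. The first reaction's zero-point step has +0.4 from the modes above 2,500 cm-1 and -1.5 kcal/mol from all other modes together, the second's -4.1 and +2.2 kcal/mol: the part of the modes above 2,500 cm-1 is the lower in the second reaction. As in 67 of 100 pairs of this kind, the reaction with a hydrogen among the atoms whose bonds form or break has the lower zero-point step; this share is counted over all pairs of the kind, and asks only which zero-point step is the lower. Stretches of bonds to hydrogen make up the modes above 2,500 cm-1; the second reaction's saddle point has one such stretch fewer than the two separate molecules, that of the bond to hydrogen that breaks, and that stretch's zero-point energy comes off the barrier; of the gap of 4.5 kcal/mol that the modes above 2,500 cm-1 put between the two zero-point steps, all other modes together close 3.7 kcal/mol again.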